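The bonds that have to be made and broken are named by the atom labels of the reaction as drawn: `C[N+:6](=[CH2:1])[N-:3]C(=O)C(F)(F)F.Clc1ccc([C:4]#[CH:9])cc1>>C[N:6]1[CH2:1][CH:9]=[C:4](c2ccc(Cl)cc2)[N:3]1C(=O)C(F)(F)F`. As drawn, from left to right, this step is a 1,3-dipolar cycloaddition of an azomethine imine to an alkyne. Two bonds form, C1-C9 and N3-C4, and none of the drawn bonds breaks outright. In the azomethine imine `[CH2:1]=[N+:6](C)[N-:3]C(=O)C(F)(F)F`, C1 is a methylene end, doubly bonded to N6, and N6 carries a methyl group and the formal positive charge. N6 is also singly bonded to N3, which carries the formal negative charge and a trifluoroacetyl group, attached through its carbonyl carbon. In the alkyne `[CH:9]#[C:4]c1ccc(Cl)cc1`, C9 is the terminal carbon and bears one hydrogen, while C4 bears a para-chlorophenyl group. C1-N6 drops to a single bond, and the triple bond C9-C4 drops to a double bond. The product `C[N:6]1[CH2:1][CH:9]=[C:4](c2ccc(Cl)cc2)[N:3]1C(=O)C(F)(F)F` has a five-membered ring made up of N6, C1, C9, C4 and N3, and it carries no formal charges. In this ring the methylene carbon C1 stands between N6 and C9, and the aryl-bearing C4 stands next to the acylated N3. A barrier is counted from the separated molecules; one level serves throughout, B3LYP-D3(BJ)/def2-SVP, and the energies are electronic; no structure was relaxed in a solvent model: each such model acts on the gas-phase geometries as they are. From the gas phase to a conductor-like polarizable continuum model of acetonitrile this step's barrier goes from 2.0 kcal/mol to 4.1 kcal/mol, a shift of +2.1 kcal/mol with the change of medium. In the class as counted, 187 steps, the barrier shifts by a median of +3.1 kcal/mol, in eight of ten steps by +1.7 kcal/mol to +5.7 kcal/mol; this step belongs to those counted and lies within that span. For a further step that belongs to this class, to get the barrier in the conductor-like model of acetonitrile, add 3.1 kcal/mol to the one in the gas phase; the margin on that is 2.6 kcal/mol, the farthest that the span runs from its median; what the margin covers is the shift's spread among the counted steps, not a model's error; the margin of this class is larger than half of its median shift (2.6 kcal/mol against 3.1 kcal/mol): in eight of ten counted steps the barrier shifts the same way, by +1.7 kcal/mol at one end and +5.7 kcal/mol at the other. On the present step 2.0 kcal/mol plus 3.1 kcal/mol comes out at 5.1 kcal/mol, beside 4.1 kcal/mol computed in the conductor-like model of acetonitrile; the two lie 1.0 kcal/mol apart, inside the margin; had nothing been added, 2.1 kcal/mol would lie between the two. With the geometries unchanged, a better level, ωB97M-V/def2-TZVP, gives this step a gas-phase barrier of 10.4 kcal/mol.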